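The bonds that change here lie between the rhodium, a pyridine carbon and an acetate oxygen: `[Rh+2:5]<-1<-2<-3<-4(<-[n:4]5c(-c6[cH:3]cncc6)nccc5[NH:1]C(N(CC)CC)=O)([O:2]C(=[O:6])C)<-[cH]5[cH]1[cH-]4[cH]2[cH]53>>[Rh+2:5]<-1<-2<-3<-45(<-[cH]6[cH]1[cH]2[cH-]4[cH]63)(<-[O:2]=C([OH:6])C)<-[n:4]1c(ccnc1-c1[c:3]5cncc1)[NH:1]C(=O)N(CC)CC` As drawn, Rh5-C3 and H3-O6 form, and C3-H3 breaks. In kind, the step is a metalation of an aromatic carbon by rhodium, with the proton passed to a bound carboxylate. The ligands on Rh5 at the start include cyclopentadienyl and acetate. The acetate holds the metal through O2 and leaves O6 pendant, while the pyrimidine nitrogen N4 also sits on Rh5. The carbon beside N4 carries the pyridine ring, and the carbon on the other side carries a urea whose hydrogen H1 lies near O2. The drawing omits it, but at the start C3 is in contact with Rh5. The source of both geometries and energies is OrbMol v2, which is a neural network potential. The system is a cation with one charge, computed without a counterion.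

Working blind, with the drawing, the type of step and a note on the start but no number, the forecaster took the unsubstituted cyclopentadienyl rhodium cation for an electrophilic and uncrowded metal. The pyrimidine nitrogen N4 held the pyridine ring near, and with the contact at C3 in place, the forecaster counted much of the cost of bringing that carbon to the metal as already paid. An electron-poor pyridine ring made H3 relatively acidic and favoured its passage to the pendant O6 through a compact ring, which pointed to a modest barrier. Against this, the forecaster suspected that H1 hydrogen-bonded to the acetate at O2, steadying the start and making O2 and O6 less basic, and nudged the barrier up. For the overall energy, the forecaster set the new rhodium-aryl and oxygen-hydrogen bonds against the lost carbon-hydrogen bond, the exchange of anionic acetate for neutral acetic acid in a gas-phase cation, a weakened hydrogen bond to H1 and some tension in the new metallacycle, and settled on a step almost thermoneutral and slightly uphill. The saddle point was pictured as fairly late in metal-carbon bonding, with the proton about midway across.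

The ring formed at the metal runs through Rh5, N4, the pyrimidine carbon, the pyridine carbon and C3. Rh5-C3 measures 2.18 Å at the transition state, against 2.44 Å before the step and 2.02 Å after the step. The forecast of 2.19 Å for Rh5-C3 at the transition state proved 0.01 Å too long. C3-H3 is 1.08 Å before the step and 1.29 Å at the transition state, and at the transition state H3-O6 is 1.38 Å, after the step 0.98 Å. The guess for C3-H3 in the transition structure, 1.35 Å, was 0.06 Å too long. At the transition state the angle C3-H3-O6 comes to 168°. The contact H1···O2 goes from 2.0 Å through 2.1 Å in the transition state to 2.5 Å. At the transition state Rh5-O2 is 2.08 Å; it is 2.05 Å before the step and 2.14 Å after the step. At the saddle point Rh5-N4 is 2.10 Å; it is 2.11 Å before the step and 2.10 Å after the step. At the transition state the angle N4-Rh5-C3 is 77°, after the step 79°. The final form keeps the acid on Rh5 through its carbonyl oxygen O2.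

OrbMol v2 aims to copy ωB97M-V/def2-TZVPD, and a small network trained at that level on like steps corrected the electronic energies. Opening the carboxylate chelate comes before this step and is not in the barrier. The measure is gas-phase electronic energy, from the starting form. The path crosses a barrier that comes to 8.8 kcal/mol. The path started from one starting conformer. The guess for the barrier, 12.0 kcal/mol, ended up 3.2 kcal/mol too high. Counted from the start, the final form is 9.2 kcal/mol lower. The forecast of 2.0 kcal/mol for the end minus the start turned out 11.2 kcal/mol too high. Zero-point energy is not part of the electronic energies, and a hydrogen moves in this step. Just this one step of the cycle was calculated.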